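Question: how high is the barrier of the step `Br[C:9]([CH:3]=[CH2:6])=[CH2:7].CC/[CH:5]=[N:1]/C>>CC[C@H:5]1[CH2:7][C:9](Br)=[CH:3][CH2:6][N:1]1C`, and how does that figure change with the kind of energy and the level of theory?

In the first partner, `[CH2:6]=[CH:3][C:9](=[CH2:7])Br`, bromine sits on the inner carbon C9, which carries the methylene end C7 and is joined through C3 to the other methylene end C6. In the second partner, `CC/[CH:5]=[N:1]/C`, an ethyl group sits on the imine carbon C5 and a methyl group sits on the nitrogen N1. Two bonds form, C7-C5 and C6-N1, and a ring of six atoms closes in `CC[C@H:5]1[CH2:7][C:9](Br)=[CH:3][CH2:6][N:1]1C`, with bromine still on C9. C9-C3 rises to a double bond, while C7-C9, C3-C6 and C5-N1 each drop to a single bond.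

The step drawn here, read from left to right, is a hetero-Diels-Alder reaction of a diene with a heterodienophile.

The forecaster reasoned that neither group on the imine would withdraw electrons. It reasoned, mistakenly, that the nitrogen lone pair would raise the imine orbital energies; in fact that lone pair is orthogonal to the pi bond, and the electronegative nitrogen lowers the pi orbital energies relative to an alkene. The forecaster concluded that the match between the partners would be mediocre. The forecaster thought the bromine would help only a little. It expected a barrier above that of the all-carbon case. The forecaster reasoned that exchanging pi bonds for sigma bonds should release energy. It thought a carbon-nitrogen sigma bond would be weaker than a carbon-carbon one. It expected the imine pi bond to be robust and less energy to be released than in the all-carbon case.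

Unless something else is named, an energy here is an electronic energy at ωB97M-V/def2-TZVP on geometries from B3LYP-D3(BJ)/def2-SVP in the gas phase and a barrier is counted from the separated molecules. The path computed for this step runs through the endo saddle point, though the exo one is lower in energy.

The calculation arrives at a barrier that comes to 25.3 kcal/mol in electronic energy above the separated molecules at ωB97M-V/def2-TZVP//B3LYP-D3(BJ)/def2-SVP in the gas phase. The blind forecast of 27.0 kcal/mol for the barrier in electronic energy above the separated molecules at ωB97M-V/def2-TZVP//B3LYP-D3(BJ)/def2-SVP in the gas phase turned out 1.7 kcal/mol too high, which counts as a hit.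

The kinds of energy come next. The zero-point correction yields a barrier that comes to 27.3 kcal/mol in electronic energy with zero-point energy above the separated molecules at ωB97M-V/def2-TZVP//B3LYP-D3(BJ)/def2-SVP in the gas phase. Enthalpy yields a barrier that comes to 26.5 kcal/mol in enthalpy above the separated molecules at ωB97M-V/def2-TZVP//B3LYP-D3(BJ)/def2-SVP in the gas phase. Free energy enters with a barrier that comes to 40.9 kcal/mol in free energy (harmonic, 1 atm) above the separated molecules at ωB97M-V/def2-TZVP//B3LYP-D3(BJ)/def2-SVP in the gas phase.

The treatment of low modes after Grimme places the entropy of each vibration between that of a harmonic oscillator and that of a free rotor, the closer to the rotor the softer the vibration, while zero-point energy and enthalpy stay harmonic. That treatment yields a barrier that comes to 41.3 kcal/mol in free energy (low modes after Grimme, 1 atm) above the separated molecules at ωB97M-V/def2-TZVP//B3LYP-D3(BJ)/def2-SVP in the gas phase. The change of standard state brings a barrier that comes to 39.0 kcal/mol in free energy (harmonic, 1 M) above the separated molecules at ωB97M-V/def2-TZVP//B3LYP-D3(BJ)/def2-SVP in the gas phase. Its partner for the treated low modes is a barrier that comes to 39.4 kcal/mol in free energy (low modes after Grimme, 1 M) above the separated molecules at ωB97M-V/def2-TZVP//B3LYP-D3(BJ)/def2-SVP in the gas phase.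

Now the level of theory, with the structures left as they are. On the geometries optimised at B3LYP-D3(BJ)/def2-SVP, the saddle point's and those of the minima on both sides, the barrier in electronic energy above the separated molecules in the gas phase comes to 19.4 kcal/mol at B3LYP-D3(BJ)/def2-SVP, 18.9 kcal/mol at B3LYP-D3(BJ)/6-31G(d), 20.0 kcal/mol at PBE0-D3(BJ)/def2-TZVP, 26.0 kcal/mol at ωB97X-D/def2-TZVP and 25.3 kcal/mol at ωB97M-V/def2-TZVP. Taking the shifts in turn, set against B3LYP-D3(BJ)/def2-SVP, B3LYP-D3(BJ)/6-31G(d)//B3LYP-D3(BJ)/def2-SVP moves the barrier, counted from the separated molecules, by 0.5 kcal/mol: the two values count as about the same; both barriers are in electronic energy in the gas phase. Next, set against B3LYP-D3(BJ)/def2-SVP, PBE0-D3(BJ)/def2-TZVP//B3LYP-D3(BJ)/def2-SVP moves the barrier, counted from the separated molecules, by 0.6 kcal/mol: the two values count as about the same; both barriers are in electronic energy in the gas phase. Finally, set against B3LYP-D3(BJ)/def2-SVP, ωB97X-D/def2-TZVP//B3LYP-D3(BJ)/def2-SVP raises the barrier, counted from the separated molecules, by 6.6 kcal/mol; both barriers are in electronic energy in the gas phase.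

The remaining question is where the step leads. The path ends with a -31.8 kcal/mol reaction energy in electronic energy between the minima at the two ends of the path at ωB97M-V/def2-TZVP//B3LYP-D3(BJ)/def2-SVP in the gas phase. Its counterpart is a -30.9 kcal/mol reaction energy in electronic energy between the minima at the two ends of the path at B3LYP-D3(BJ)/def2-SVP in the gas phase. The calculation also reports a -34.0 kcal/mol reaction energy in electronic energy between the separate, relaxed molecules of the two sides at ωB97M-V/def2-TZVP//B3LYP-D3(BJ)/def2-SVP in the gas phase. The blind forecast of -30.0 kcal/mol for the reaction energy in electronic energy between the separate, relaxed molecules of the two sides at ωB97M-V/def2-TZVP//B3LYP-D3(BJ)/def2-SVP in the gas phase turned out 4.0 kcal/mol too high.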